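The bonds to be made and broken are read from the drawing `[H]/N=[CH:9]/[O:6][CH:7]=[C:8](C)C>>[H]/N=[CH:9]/[C:8](C)(C)[CH:7]=[O:6]`: C8-C9 forms and C9-O6 breaks.

Sorted by what happens to the bonds, this step stands with steps that start from one molecule, from a public data set, recomputed at one level, in which likewise a carbon-carbon bond forms, a carbon-oxygen bond breaks, a carbon-oxygen single bond becomes a double bond and a carbon-carbon double bond becomes a single bond. Membership goes by the changing bonds and by which of them share an atom, not by what else the molecule bears; the largest member has 10 non-hydrogen atoms.

The reactant is an open-chain imidate in which O6 links two carbons. On one side of O6 stands C9, which bears a hydrogen and a double bond to a nitrogen, and that nitrogen carries a hydrogen of its own. On the other side stands C7, which bears a hydrogen and a double bond to C8, and C8 carries two methyl groups. The reactant has no bond between C8 and C9: O6 and C7 lie between them in the chain. These four atoms, C9, O6, C7 and C8, are the reacting atoms, and at the saddle point they form a ring of four atoms. In the same step C7-O6 rises to a double bond and C8-C7 drops to a single bond. The product is an open chain with an aldehyde at one end and an imine at the other, joined through the new C8-C9 bond. C8 now bears two methyl groups, C7 and C9; C7 bears a hydrogen, C8 and O6; O6 bears C7 alone; C9 bears a hydrogen, the nitrogen and C8.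

B3LYP-D3(BJ)/def2-SVP for energies, geometries and harmonic frequencies alike, an ideal gas at 298.15 K and 1 atm; in this class one molecule passes through the saddle point, and barriers count from the minimum at the reactant end of the path. A Gibbs free energy of activation adds to the electronic barrier the changes in zero-point energy, thermal enthalpy and, times minus the temperature, entropy. For this step the calculation gives 68.6 kcal/mol in electronic energy and 66.5 kcal/mol in free energy: its correction is -2.1 kcal/mol. Four in five of 79 counted steps of the class show a correction from -3.5 kcal/mol to -0.3 kcal/mol, median -1.8 kcal/mol; this step's correction lies inside that range. With only the electronic barrier of a further step in hand: take off 1.8 kcal/mol, keep 1.7 kcal/mol as margin; at least four of five counted steps lay inside. Checked on this step itself: 66.8 kcal/mol from the rule, 66.5 kcal/mol from the calculation, a distance of 0.3 kcal/mol, inside the margin.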